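Which bonds are made and broken in `CCO[C@H:4]1[CH2:1][C:7](c2ccccc2)=[N:6]1>>CCO/[CH:4]=[N:6]\[C:7](c1ccccc1)=[CH2:1]`, and what sits at each atom that takes part?

As drawn, from left to right, this step is a four-electron ring opening of a 1-azetine.

The one bond that breaks is C1-C4, a single bond of the ring. Three further bonds change their order: C1-C7 rises to a double bond, N6-C4 rises to a double bond, and C7-N6 drops to a single bond. No pair of atoms becomes bonded that was unbonded in the reactant, and reactant and product are isomers of each other.

The reactant is a four-membered ring of C1, C4, N6 and C7, with one double bond, C7-N6, inside the ring. C4 is the saturated ring carbon next to nitrogen: it bears the ethoxy group through oxygen, one hydrogen, and single bonds to C1 and N6, and it is the one stereocentre of the molecule, drawn with a defined configuration. C1 is a methylene group with two hydrogens, standing between C4 and C7. C7 bears the phenyl group and has C1 as its singly bonded ring neighbour and N6 as its doubly bonded one. N6 carries no hydrogen and no substituent beyond the ring atoms C4 and C7. No atom in either structure carries a formal charge, and the ethyl chain and the phenyl group hold no bond on the list of changes.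

In the product the four-membered ring is gone, and the new double bonds N6-C4 and C1-C7 are linked through the single bond C7-N6. C4 now bears the ethoxy group and one hydrogen and is no stereocentre, with N6-C4 drawn with the ethoxy group and C7 on the same side. C1 is a methylene end, and C7 keeps the phenyl group.

B3LYP-D3(BJ)/def2-SVP for energies, geometries and harmonic frequencies alike, an ideal gas at 298.15 K and 1 atm; in this class one molecule passes through the saddle point, and barriers count from the reactant at its lowest located minimum.

The Gibbs free energy of activation is the electronic barrier plus the changes in zero-point energy and thermal enthalpy, plus the entropy term, which is minus the temperature times the change in entropy.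

The barrier goes from 38.2 kcal/mol in electronic energy to 36.4 kcal/mol in free energy: by -1.8 kcal/mol.

Over 329 counted reactions of the class: a median of -1.6 kcal/mol, -2.4 kcal/mol to -1.1 kcal/mol for four in five; here it lies inside that range.

A margin of 0.8 kcal/mol around the electronic barrier less 1.6 kcal/mol took in at least four in five of these reactions: keep it for a further reaction.

Here: 36.6 kcal/mol with the median correction, 36.4 kcal/mol by the calculation: 0.2 kcal/mol apart, inside the margin.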